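`CC[C:6]1=[CH:3][C@:4]2(C)[N:5]=[N:10][C@H:2]1[N:1]=[N:11]2`

C4-N11 and N1-C2 have to break, and no new bond has to form, in `CC[C:6]1=[CH:3][C@:4]2(C)[N:5]=[N:10][C@H:2]1[N:1]=[N:11]2>>CC[c:6]1[cH:2][n:10][n:5][c:4](C)[cH:3]1.[N:1]#[N:11]`. The step drawn here, read from left to right, is a retro-Diels-Alder loss of dinitrogen from the bicyclic adduct of an azine and an alkyne. The reactant has two bridgehead carbons, C2 and C4, linked by three bridges of two atoms each. One bridge runs from C2 through C6 and C3 to C4, with a carbon-carbon double bond between C6 and C3. The second runs from C2 through N10 and N5 to C4, and the third from C2 through N1 and N11 to C4, each with a nitrogen-nitrogen double bond. C6 bears an ethyl group, C3 a hydrogen, C2 a hydrogen and C4 a methyl group. Cleavage of C4-N11 and N1-C2 releases N1 and N11 as dinitrogen, a molecule with a nitrogen-nitrogen triple bond. The remaining six atoms form the ring of a pyridazine, in which C2 and C4 each bear one ring nitrogen, N10 on C2 and N5 on C4. C4-N5, C4-C3, C2-N10 and C2-C6, drawn single in the reactant, gain double-bond character in this ring. Both barriers are electronic energies in the gas phase, counted from the reactant at its lowest located minimum, on geometries from B3LYP-D3(BJ)/def2-SVP. At B3LYP-D3(BJ)/def2-SVP this step's barrier is 1.5 kcal/mol, at B3LYP-D3(BJ)/def2-TZVP 0.9 kcal/mol: a move by -0.6 kcal/mol. Computed alike, 54 steps of its class show a median move of -0.5 kcal/mol; eight of ten moves range from -0.6 kcal/mol to -0.4 kcal/mol: this step lies at the lower edge of that span. The class's median added to the barrier at B3LYP-D3(BJ)/def2-SVP estimates the barrier at B3LYP-D3(BJ)/def2-TZVP for a next step computed alike, 0.1 kcal/mol being the allowance: in eight of ten cases or more a counted step stayed within the allowance. Taken as it is, this step's barrier at B3LYP-D3(BJ)/def2-SVP misses the one at B3LYP-D3(BJ)/def2-TZVP by 0.6 kcal/mol; after the median is added the sum, 1.0 kcal/mol, stands 0.1 kcal/mol away, within the allowance. The 54 steps counted include this step.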